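Start with the drawing, and ask what sits on the reacting atoms: `c1ccc([C:3]#[N+:2][S-:9])cc1.CO/[CH:5]=[CH:1]/C>>CO[C@H:5]1[C:3](c2ccccc2)=[N:2][S:9][C@@H:1]1C`. You can see that C3 carries a phenyl ring, C5 a methoxy group and C1 a methyl group, while N2 and S9 carry no substituent. As drawn, from left to right, this step is a 1,3-dipolar cycloaddition of a nitrile sulfide to an alkene. Partner A is `[S-:9][N+:2]#[C:3]c1ccccc1`, which bears N2, C3 and S9, and partner B is `C/[CH:1]=[CH:5]/OC`, which bears C1 and C5.

What has to change? Two bonds form, C3-C5 and S9-C1. C5-C1 drops to a single bond, and C3-N2, drawn triple on the left, stands double on the right. Count round the product and you find a five-membered ring. Which ends meet? S9 goes to C1, the carbon with the methyl group, and C3 goes to C5, the carbon with the methoxy group.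

One convention before we go on: by bond order is meant the Wiberg bond order in the IAO basis, by charge the IAO charge, at B3LYP-D3(BJ)/def2-SVP.

What would you expect from these structures alone? The forecaster reasoned that S9-C1 running further along would leave positive character on C5, where the methoxy oxygen could ease it. It concluded that S9-C1 should be further along than C3-C5 at the transition state. The forecaster expected a reactive dipole to add readily to this alkene from a weakly bound complex. It guessed a length for each forming bond as well.

Now go to the transition state, and ask how long the forming bonds are there. The optimised structure has lengths of 2.18 Å for C3-C5 and 2.71 Å for S9-C1 at the transition state. The forecast of 2.40 Å for C3-C5 came out 0.22 Å too long. The forecast of 2.35 Å for S9-C1 came out 0.36 Å too short.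

How far has each bond come? You can read a bond order of 0.33 for C3-C5 and a bond order of 0.27 for S9-C1. Meanwhile the old bonds show a bond order of 2.08 for C3-N2 and a bond order of 1.52 for C5-C1. In terms of progress, C3-C5 has made 34% of its change in bond order, and S9-C1 has made 28% of its change in bond order. The blind forecast that S9-C1 would be further along than C3-C5 at the transition state has the numbers leaning against it: they put C3-C5 ahead, though not by enough on every measure for a firm call.

Where does this point lie between reactant and product? The saddle point is early, and the two forming bonds have made 31% of their change in bond order on average at the transition state. Does the path pause anywhere on the way? The path has a single stage. The saddle point has a single imaginary frequency of 405i cm-1.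

Now the energies: how high is the climb? The setting, unless another is named: electronic energy, ωB97M-V/def2-TZVP//B3LYP-D3(BJ)/def2-SVP, the gas phase, with a barrier measured from the complex of the two partners. For the climb itself the calculation gives a 20.3 kcal/mol barrier at ωB97M-V/def2-TZVP//B3LYP-D3(BJ)/def2-SVP in the gas phase, in electronic energy, above the complex of the two partners. The blind forecast of 13.5 kcal/mol for the barrier in electronic energy above the complex of the two partners at ωB97M-V/def2-TZVP//B3LYP-D3(BJ)/def2-SVP in the gas phase came out 6.8 kcal/mol too low.

What does it cost to bend each partner into shape? The electronic distortion energy of partner B at B3LYP-D3(BJ)/def2-SVP in the gas phase, 9.1 kcal/mol, is smaller than that of partner A, 20.1 kcal/mol. Once bent, the two meet with an electronic interaction energy of -21.3 kcal/mol between the two distorted partners at the transition state at B3LYP-D3(BJ)/def2-SVP in the gas phase.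

What do the new bonds look like at the far end? There you find C3-C5 measuring 1.53 Å at the product end of the path and S9-C1 measuring 1.86 Å. And where does the step end in energy? The step closes with a reaction energy of -41.2 kcal/mol at ωB97M-V/def2-TZVP//B3LYP-D3(BJ)/def2-SVP in the gas phase, in electronic energy, between the minima at the two ends of the path.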